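A: The step to look at is `C=C/[C:2](c1cccc(C#N)c1)=[CH:9]\[CH:5]=[CH:6]/[CH3:3]>>C=C[C@@H:2](c1cccc(C#N)c1)/[CH:9]=[CH:5]\[CH:6]=[CH2:3]`.

A: H3-C2 has to form and H3-C3 has to break. The hydrogen H3 leaves the methyl carbon C3 and arrives on C2, the carbon that carries the vinyl group and the cyanophenyl ring.

B: And the carbon chain between those two atoms?

A: It runs C2, C9, C5, C6, C3. C3-C6 rises to a double bond and C5-C9 rises to a double bond, while C6-C5 drops to a single bond and C9-C2 drops to a single bond. Each of the two chain double bonds moves one position toward C3, and C2 ends with four single bonds. The cyano group and the vinyl group stand outside these changes.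

A: The step drawn here, read from left to right, is a [1,5]-sigmatropic hydrogen shift.

B: Which structures does all of this rest on?

A: The saddle point and the minima on both sides were optimised at B3LYP-D3(BJ)/def2-SVP. Every other level here is a single point on those geometries.

B: Then I have three questions. How high is the barrier at that level? What do the single-point levels give for the same saddle point? And how far does each of them lie from the geometry's own level?

A: Unless something else is named, an energy here is an electronic energy at B3LYP-D3(BJ)/def2-SVP in the gas phase, and a barrier is counted from the reactant at its lowest located minimum. The step has a barrier of 40.8 kcal/mol in electronic energy above the reactant at its lowest located minimum at B3LYP-D3(BJ)/def2-SVP in the gas phase.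

B: Next, PBE0-D3(BJ)/def2-SVP?

A: The same saddle point comes out with a barrier of 38.9 kcal/mol in electronic energy above the reactant at its lowest located minimum at PBE0-D3(BJ)/def2-SVP//B3LYP-D3(BJ)/def2-SVP in the gas phase.

B: And ωB97X-D/def2-SVP?

A: That single point gives a barrier of 41.5 kcal/mol in electronic energy above the reactant at its lowest located minimum at ωB97X-D/def2-SVP//B3LYP-D3(BJ)/def2-SVP in the gas phase.

B: What separates the two sides of the step, `C=C/C(=C\C=C/C)c1cccc(C#N)c1` and `C=C/C=C\[C@@H](C=C)c1cccc(C#N)c1`?

A: The calculation has a reaction energy of 10.6 kcal/mol in electronic energy between the separate, relaxed molecules of the two sides at B3LYP-D3(BJ)/def2-SVP in the gas phase. The next single point gives a reaction energy of 10.8 kcal/mol in electronic energy between the separate, relaxed molecules of the two sides at PBE0-D3(BJ)/def2-SVP//B3LYP-D3(BJ)/def2-SVP in the gas phase. The remaining one gives a reaction energy of 8.5 kcal/mol in electronic energy between the separate, relaxed molecules of the two sides at ωB97X-D/def2-SVP//B3LYP-D3(BJ)/def2-SVP in the gas phase.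

B: Back to the barrier. How far does each single-point barrier lie from the one at the geometry's own level?

A: Set against B3LYP-D3(BJ)/def2-SVP, PBE0-D3(BJ)/def2-SVP//B3LYP-D3(BJ)/def2-SVP lowers the barrier, counted from the reactant at its lowest located minimum, by 1.8 kcal/mol, both in electronic energy in the gas phase.

B: And the remaining level?

A: Set against B3LYP-D3(BJ)/def2-SVP, ωB97X-D/def2-SVP//B3LYP-D3(BJ)/def2-SVP moves the barrier, counted from the reactant at its lowest located minimum, by 0.7 kcal/mol, which counts as about the same, both in electronic energy in the gas phase.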